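Which bonds change when ketene meets ethylenediamine, and how far, and which way, is the barrier of this step corrected?

Take the drawing first, with an oxygen on one reacting carbon, a methylene end beside it, and an amino nitrogen next to a third reacting carbon: `O=[C:8]=[CH2:7].NC[CH2:9][NH2:2]>>O=[CH:8][CH3:7].[H]/[N:2]=[CH:9]\CN`.

Two carbon-hydrogen bonds form, a carbon-hydrogen bond breaks, a hydrogen-nitrogen bond breaks, a carbon-nitrogen single bond becomes a double bond and a carbon-carbon double bond becomes a single bond: this step and the other members of its class, steps that start from two molecules, taken from a public data set and computed anew, share this pattern of bonds.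

The sorting looks at the changing bonds and at which of them share an atom, at nothing beyond in the molecules; the members hold up to 10 non-hydrogen atoms.

Now the two molecules one at a time. In ketene, `[CH2:7]=[C:8]=O`, C8 carries the oxygen and no hydrogen, and a double bond joins it to C7, which carries two hydrogens. In ethylenediamine, `NC[CH2:9][NH2:2]`, C9 carries two hydrogens, one of them H9, along with the nitrogen N2 and an aminomethyl group. N2 carries two hydrogens, one of them H2. H9 passes from C9 to C8: C9-H9 breaks and C8-H9 forms. H2 passes from N2 to C7: N2-H2 breaks and C7-H2 forms. In the same step C7-C8 drops to a single bond and C9-N2 rises to a double bond. At the saddle point the reacting atoms form a ring of six atoms. The new molecules are acetaldehyde, `[CH3:7][CH:8]=O`, with a hydrogen on C8 and a methyl group at C7, and an imine, `[H]/[N:2]=[CH:9]\CN`, with one hydrogen each on N2 and C9.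

Both barriers count from the separated molecules, at B3LYP-D3(BJ)/def2-SVP in the gas phase, with geometries and harmonic frequencies of that level; in this class two molecules meet at the saddle point.

A barrier with zero-point energy is the electronic barrier plus the change in the energy that vibrations retain at absolute zero.

For this step the calculation gives 46.7 kcal/mol in electronic energy and 47.5 kcal/mol with zero-point energy: its correction is +0.8 kcal/mol.

Four in five of 51 counted steps of the class show a correction from -3.7 kcal/mol to -2.8 kcal/mol, median -3.2 kcal/mol; this step's correction lies over that range.

Taking 3.2 kcal/mol off the electronic barrier of each of these steps gave the one with zero-point energy to within 0.5 kcal/mol in at least four cases in five: the margin to keep.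

Tried on this step: 46.7 kcal/mol with 3.2 kcal/mol taken off comes to 43.5 kcal/mol; the calculation gives 47.5 kcal/mol: 4.0 kcal/mol off, outside the margin. With the geometries unchanged, a better level, ωB97M-V/def2-TZVP, gives this step an electronic barrier of 56.2 kcal/mol.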